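What is the barrier of this step, and how far does the number differ from one level of theory to another?

Start with the ring of six atoms in which the bonds change at the saddle point of this reaction: `CS[C:6](=[S:9])[O:7][C@H:1](C(C)(C)C)[CH2:8][N+](=O)[O-]>>CS[C:6]([SH:9])=[O:7].CC(C)(C)/[CH:1]=[CH:8]/[N+](=O)[O-]`. Read round that ring, the atoms are H8, C8, C1, O7, C6 and S9. Take the reactant slowly, atom by atom. C1 carries the tert-butyl group and O7. C8 carries the nitro group and H8. C6 carries O7, the methylthio group and S9, and S9 is doubly bound to it.

Now compare the two sides of the arrow. H8 leaves C8 for S9, so H8-C8 breaks and H8-S9 forms. C1-O7 breaks as well, and the starting molecule comes apart into two. C8-C1 rises to a double bond. O7-C6 rises to a double bond, and C6-S9 drops to a single bond. Six bonds change in this one step, and that list of changes stays the same through everything that comes below.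

As drawn, from left to right, this step is a Chugaev elimination.

The saddle point and the minima on both sides were optimised at B3LYP-D3(BJ)/def2-SVP. Those structures stay in place for every other level, and each of those levels is a single point on them. Two questions are open. How high is the saddle point above the reactant, and what is the reaction energy? A third question comes behind them: what happens to each answer when the level changes?

What follows is electronic energy at B3LYP-D3(BJ)/def2-SVP in the gas phase wherever nothing else is named, with each barrier counted from the reactant at its lowest located minimum. The calculation finds a barrier in electronic energy above the reactant at its lowest located minimum at B3LYP-D3(BJ)/def2-SVP in the gas phase that comes to 33.0 kcal/mol. For the whole step it has a 14.8 kcal/mol reaction energy in electronic energy between the separate, relaxed molecules of the two sides at B3LYP-D3(BJ)/def2-SVP in the gas phase.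

What does the next level make of these structures? Its answer for the saddle point is a barrier in electronic energy above the reactant at its lowest located minimum at M06-2X/6-31G(d)//B3LYP-D3(BJ)/def2-SVP in the gas phase that comes to 43.3 kcal/mol. The two sides of the step come out with a 20.4 kcal/mol reaction energy in electronic energy between the separate, relaxed molecules of the two sides at M06-2X/6-31G(d)//B3LYP-D3(BJ)/def2-SVP in the gas phase. Going from B3LYP-D3(BJ)/def2-SVP to M06-2X/6-31G(d)//B3LYP-D3(BJ)/def2-SVP, in electronic energy in the gas phase, raises the barrier, counted from the reactant at its lowest located minimum, by 10.3 kcal/mol.

Keep that functional and change the basis set. What does the step look like there? The computed saddle point stands at a barrier in electronic energy above the reactant at its lowest located minimum at M06-2X/def2-TZVP//B3LYP-D3(BJ)/def2-SVP in the gas phase that comes to 40.6 kcal/mol. Across the step the calculation has a 12.6 kcal/mol reaction energy in electronic energy between the separate, relaxed molecules of the two sides at M06-2X/def2-TZVP//B3LYP-D3(BJ)/def2-SVP in the gas phase. Going from B3LYP-D3(BJ)/def2-SVP to M06-2X/def2-TZVP//B3LYP-D3(BJ)/def2-SVP, in electronic energy in the gas phase, raises the barrier, counted from the reactant at its lowest located minimum, by 7.6 kcal/mol.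

A different functional and a different basis set come in next. What are the two numbers there? For the saddle point the calculation returns a barrier in electronic energy above the reactant at its lowest located minimum at ωB97X-D/6-311+G(d,p)//B3LYP-D3(BJ)/def2-SVP in the gas phase that comes to 36.6 kcal/mol. The step as a whole shows an 11.3 kcal/mol reaction energy in electronic energy between the separate, relaxed molecules of the two sides at ωB97X-D/6-311+G(d,p)//B3LYP-D3(BJ)/def2-SVP in the gas phase. Going from B3LYP-D3(BJ)/def2-SVP to ωB97X-D/6-311+G(d,p)//B3LYP-D3(BJ)/def2-SVP, in electronic energy in the gas phase, raises the barrier, counted from the reactant at its lowest located minimum, by 3.7 kcal/mol.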